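Look at this step with me: `CC(=O)[CH:1]=[N+:5]=[N-:9].COC(OC)[C:4]#[CH:8]>>COC(OC)[C:4]1=[CH:8][N:9]=[N:5][C@@H:1]1C(C)=O`. The forecaster reasoned at once that the acetyl group on C1 would leave the diazo unit poor in electrons at its carbon. The step drawn here, read from left to right, is a 1,3-dipolar cycloaddition of a diazo compound to an alkyne. To fix the names, partner A is `CC(=O)[CH:1]=[N+:5]=[N-:9]`, which bears C1, N5 and N9, and partner B is `[CH:8]#[C:4]C(OC)OC`, which bears C4 and C8.

What can you read off the drawing? C1 carries the acetyl group, C4 carries the dimethoxymethyl group, and C8 carries only a hydrogen. C1-C4 forms and N9-C8 forms, two new bonds, and a ring of five atoms closes in the product.

Now, how should the two ends of the diazo unit behave? The forecaster mistook N9 for the more nucleophilic end, which in a diazo compound is the carbon. On that mistaken premise, it thought that C1 would be the weaker nucleophile. What about the alkyne? The forecaster judged that the dimethoxymethyl group would pull mildly on the electrons by induction. It expected C8 to be the more accessible carbon for the nitrogen. The forecaster argued that the new carbon-carbon bond would have to form at the substituted carbon C4. It expected repulsion between the carbons bearing the two groups to keep C1-C4 noticeably stretched. N9-C8 should then be the shorter of the two forming bonds, while C1-C4 should stay the longer.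

And how high should the climb be? The forecaster reasoned that the stabilising acetyl group would raise the cost of the reaction. It judged that an alkyne would be a less ready partner for the dipole, and it guessed a figure for the barrier from there. What should the transition state look like? The forecaster concluded that it would be early. It expected long forming bonds and a C4-C8 bond that would still look like a triple bond.

Now to the calculation, and we take it in the order your reasoning reaches the questions. What kind of saddle point is there? The structure has a single imaginary frequency of 476i cm-1, and along the path the bonds change in one stage. The reacting atoms form a ring of five atoms, and the acetyl group stands s-trans.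

Start with the carbon-carbon bond. The optimised structure has C1-C4 measuring 2.23 Å at the transition state. The forecast of 2.35 Å for C1-C4 came out 0.12 Å too long, which counts as a hit. And the bond to nitrogen? Here the geometry shows N9-C8 measuring 2.21 Å. The forecast of 2.22 Å for N9-C8 came out 0.01 Å too long, which counts as a hit. How do these two bonds take part in the motion across the saddle? Of the stretching of the two forming bonds in the imaginary mode, C1-C4 makes up 57%. Where do they end up? The computed product has C1-C4 measuring 1.49 Å at the product end of the path and N9-C8 measuring 1.42 Å.

Turn now to energies, and fix the convention: unless the sentence names something else, read every energy as electronic energy at ωB97M-V/def2-TZVP on geometries from B3LYP-D3(BJ)/def2-SVP in the gas phase and every barrier as measured from the complex of the two partners. What do the frontier orbitals of the two partners look like? The gap from the HOMO of partner A to the LUMO of partner B at B3LYP-D3(BJ)/def2-SVP, 7.5 eV, is larger than the gap from the HOMO of partner B to the LUMO of partner A at B3LYP-D3(BJ)/def2-SVP, 5.3 eV. What does it cost to bend the partners into the saddle geometry? Here the electronic distortion energy of partner A at B3LYP-D3(BJ)/def2-SVP in the gas phase, 21.4 kcal/mol, is larger than that of partner B, 10.8 kcal/mol. On the other side of the ledger stands an electronic interaction energy of -21.8 kcal/mol between the two distorted partners at the transition state at B3LYP-D3(BJ)/def2-SVP in the gas phase. Next comes a barrier that comes to 10.3 kcal/mol in electronic energy above the separated molecules at B3LYP-D3(BJ)/def2-SVP in the gas phase.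

How high is the climb, then? The computed path has a barrier that comes to 22.6 kcal/mol in electronic energy above the complex of the two partners at ωB97M-V/def2-TZVP//B3LYP-D3(BJ)/def2-SVP in the gas phase. The blind forecast of 18.5 kcal/mol for the barrier in electronic energy above the complex of the two partners at ωB97M-V/def2-TZVP//B3LYP-D3(BJ)/def2-SVP in the gas phase came out 4.1 kcal/mol too low. Past the saddle point, the path ends with a -44.6 kcal/mol reaction energy in electronic energy between the minima at the two ends of the path at ωB97M-V/def2-TZVP//B3LYP-D3(BJ)/def2-SVP in the gas phase.

That leaves the look of the transition state, and for this you need one more convention: by bond order is meant the Wiberg bond order in the IAO basis, by charge the IAO charge, at B3LYP-D3(BJ)/def2-SVP. What do the forming bonds show? The bond order of C1-C4 at the transition state, 0.31, and that of N9-C8, 0.31, are about the same. Around the rest of the ring, the saddle point has a bond order of 1.26 for C1-N5 at the transition state, a bond order of 2.52 for C4-C8 and a bond order of 2.28 for N5-N9. How far have the new bonds come? C1-C4 has made 30% of its change in bond order, and N9-C8 has made 27% of its change in bond order. The calculation also gives a synchronicity of 0.95 at the transition state. The two forming bonds have made 29% of their change in bond order on average at the transition state. The blind forecast that the transition state would be early holds: the transition state is early.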